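`C[C:1](=[O:5])[O:9][C@H:4](C(F)(F)F)[CH3:6]>>C[C:1]([OH:5])=[O:9].FC(F)(F)[CH:4]=[CH2:6]`

`COC(=O)c1ccc([C@H:4]([CH3:6])[O:9][C:1](C)=[O:5])cc1>>COC(=O)c1ccc([CH:4]=[CH2:6])cc1.C[C:1](=[O:9])[OH:5]`

As drawn, from left to right, either reaction is an ester pyrolysis (syn elimination of an acid from a carboxylic or carbonic ester).

The single change between the two structures is the group on C4: the trifluoromethyl member carries a trifluoromethyl group there, and the 4-(methoxycarbonyl)phenyl member carries a benzene ring bound through one ring carbon, with a methoxycarbonyl group on the ring carbon para to that bond. Both reactants are acetate esters of a secondary alcohol. In each, C4 bears the varied group, one hydrogen, the methyl carbon C6 and the ester oxygen O9; O9 is joined to the acyl carbon C1, which also bears the carbonyl oxygen O5 and a methyl group. At the transition state, the reacting atoms C1, O5, H6, C6, C4 and O9 form a ring of six atoms. In both members the bond H6-O5 forms, while H6-C6 and C4-O9 break. As drawn, C6-C4 rises to a double bond, O9-C1 rises to a double bond, and C1-O5 drops to a single bond. The varied group is attached directly to C4, an atom of that ring, and its own atoms take no part in these bond changes. Each member gives acetic acid, in which O5 bears the former H6 and O9 is the carbonyl oxygen, and an alkene with C4 and C6 as its double-bonded carbons and the varied group on C4.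

The kind of energy and the medium stay the same throughout: electronic energy, in the gas phase; a barrier means, for both members, the height above the reactant at its lowest located minimum; gaps of 1.0 kcal/mol or less are left uncalled; both levels use one set of geometries, optimised at B3LYP-D3(BJ)/def2-SVP. The trifluoromethyl member's barrier stands at 56.7 kcal/mol and the 4-(methoxycarbonyl)phenyl member's at 52.7 kcal/mol at M06-2X/def2-TZVP: the two lie 4.0 kcal/mol apart, and the 4-(methoxycarbonyl)phenyl member has the lower barrier. At ωB97M-V/def2-TZVP the calculation gives 54.8 kcal/mol for the trifluoromethyl member and 50.0 kcal/mol for the 4-(methoxycarbonyl)phenyl member; the 4-(methoxycarbonyl)phenyl member's is the lower by 4.8 kcal/mol. The barriers move by -1.9 kcal/mol for the trifluoromethyl member and by -2.7 kcal/mol for the 4-(methoxycarbonyl)phenyl member between M06-2X/def2-TZVP and ωB97M-V/def2-TZVP; the gap, the 4-(methoxycarbonyl)phenyl member's barrier less the trifluoromethyl member's, goes from -4.0 kcal/mol to -4.8 kcal/mol: a move of 0.8 kcal/mol. Taking the counted pairs of the class together, 154 pairs of 164 reactions, by size, the median move is 2.5 kcal/mol for a barrier and 0.3 kcal/mol for a gap, and eight gaps of ten move by 0.8 kcal/mol or less; where the gap is called at M06-2X/def2-TZVP, in 100 pairs, the order holds at ωB97M-V/def2-TZVP in 98, turns in none and is too close to call in 2; the count takes in this pair too. When a further pair of the class is taken up, the gap at M06-2X/def2-TZVP carries over to ωB97M-V/def2-TZVP as it is, within 0.8 kcal/mol in eight cases of ten; the barriers themselves move at least twice as far: 2.5 kcal/mol in the median against 0.3 kcal/mol; what is counted is what the change of level does to a pair's gap, not the error of either level. This pair's own move of the gap, 0.8 kcal/mol, lies within the 0.8 kcal/mol that covers eight cases of ten; the order of the two holds, with the 4-(methoxycarbonyl)phenyl member the lower at M06-2X/def2-TZVP as at ωB97M-V/def2-TZVP.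

How often such an estimate holds was counted on some computed cases of the class; for further cases it may hold less often.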